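Look at the ring in which the bonds change, here in the step `CC[C:7]#[N+:9][O-:4].CC(=O)[C:1](C)=[CH2:5]>>CC[C:7]1=[N:9][O:4][CH2:5][C@@:1]1(C)C(C)=O`: at the saddle point the reacting atoms C7, N9, O4, C5 and C1 form a ring of five atoms. The step drawn here, read from left to right, is a 1,3-dipolar cycloaddition of a nitrile oxide to an alkene.

What can you read off the left side? C7 carries an ethyl group and a triple bond to N9; N9 bears a formal positive charge and O4 a formal negative one. In the other molecule, C1 bears a methyl group and a carbonyl group and is double-bonded to C5, a methylene end. Which bonds must form? C7-C1 forms, and O4-C5 forms: two new bonds. C1-C5 drops to a single bond. C7-N9 is drawn triple on the left and double on the right.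

Where do the structures come from? The saddle point and the minima on both sides were optimised at B3LYP-D3(BJ)/def2-SVP, and every other level here is a single point on those geometries. The saddle point is s-trans: the oxygen of the carbonyl group on C1 stands on the side of its bond to C1 away from the double bond C1-C5. So what is open? How high is the barrier on these structures, and how far does that number differ from level to level? The setting, unless another is named: electronic energy, B3LYP-D3(BJ)/def2-SVP, the gas phase, with a barrier measured from the separated molecules.

Take the shifts before the barriers. Which level comes up next? Start with the one that keeps the basis set.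

From B3LYP-D3(BJ)/def2-SVP to B3LYP/def2-SVP//B3LYP-D3(BJ)/def2-SVP the barrier, counted from the separated molecules, rises by 9.1 kcal/mol; both barriers are in electronic energy in the gas phase. Now take a new functional and a new basis set together. From B3LYP-D3(BJ)/def2-SVP to M06-2X/6-311+G(d,p)//B3LYP-D3(BJ)/def2-SVP the barrier, counted from the separated molecules, rises by 5.0 kcal/mol; both barriers are in electronic energy in the gas phase. That leaves one level, again with its own functional and its own basis set. From B3LYP-D3(BJ)/def2-SVP to PBE0-D3(BJ)/def2-TZVP//B3LYP-D3(BJ)/def2-SVP the barrier, counted from the separated molecules, rises by 2.6 kcal/mol; both barriers are in electronic energy in the gas phase.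

And the barriers themselves? Begin with the level of the optimised structures, then keep the same order. The calculation starts from a barrier that comes to 6.4 kcal/mol above the separated molecules, in electronic energy at B3LYP-D3(BJ)/def2-SVP in the gas phase. Beside it stands a barrier that comes to 15.5 kcal/mol above the separated molecules, in electronic energy at B3LYP/def2-SVP//B3LYP-D3(BJ)/def2-SVP in the gas phase. Next comes a barrier that comes to 11.4 kcal/mol above the separated molecules, in electronic energy at M06-2X/6-311+G(d,p)//B3LYP-D3(BJ)/def2-SVP in the gas phase. The fourth entry is a barrier that comes to 9.0 kcal/mol above the separated molecules, in electronic energy at PBE0-D3(BJ)/def2-TZVP//B3LYP-D3(BJ)/def2-SVP in the gas phase.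

What about the two ends of the path? Here you compare the separate molecules on the left with the molecule on the right, where a five-membered ring is drawn. Use the same order of levels once more. The computed starting value is a -39.3 kcal/mol reaction energy between the separate, relaxed molecules of the two sides, in electronic energy at B3LYP-D3(BJ)/def2-SVP in the gas phase. Beside it stands a -30.7 kcal/mol reaction energy between the separate, relaxed molecules of the two sides, in electronic energy at B3LYP/def2-SVP//B3LYP-D3(BJ)/def2-SVP in the gas phase. Next comes a -44.9 kcal/mol reaction energy between the separate, relaxed molecules of the two sides, in electronic energy at M06-2X/6-311+G(d,p)//B3LYP-D3(BJ)/def2-SVP in the gas phase. The fourth entry is a -42.3 kcal/mol reaction energy between the separate, relaxed molecules of the two sides, in electronic energy at PBE0-D3(BJ)/def2-TZVP//B3LYP-D3(BJ)/def2-SVP in the gas phase.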